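In the reactant `C[S@@:6](=[N:3]C(=O)C#N)[C:7](C)(C)[CH3:9]`, S6 carries a methyl group and a tert-butyl group and is drawn doubly bonded to N3, and N3 bears an acyl group, a carbonyl carbon with a cyano group on it. The tert-butyl group is attached to S6 through C7, and C9 is one of the three methyl carbons on C7. The reaction as drawn is `C[S@@:6](=[N:3]C(=O)C#N)[C:7](C)(C)[CH3:9]>>C[S:6][NH:3]C(=O)C#N.C[C:7](C)=[CH2:9]`. The step drawn here, read from left to right, is a syn elimination of a sulfilimine over five centres, the nitrogen taking the beta hydrogen, giving an alkene and a sulfenamide. H9 passes from C9 to N3: the H9-C9 bond breaks and the H9-N3 bond forms. The C7-S6 bond breaks, and C9-C7 rises to a double bond. In the alkene `[CH2:9]=[C:7](C)C`, C7 carries two methyl groups and C9 is the methylene end. The sulfur-nitrogen bond, drawn double in the reactant, is drawn single in the sulfenamide `C[S:6][NH:3]C(=O)C#N`, where N3 holds the former H9 and the acyl group. S6 is drawn as a stereocentre in the reactant, and the sulfenamide shows it with no configuration. The structures are the gas-phase ones throughout, and a solvent model is laid on them in single-point calculations; as its zero a barrier has the reactant at its lowest located minimum; one level serves throughout, B3LYP-D3(BJ)/def2-SVP, and the energies are electronic. This step's barrier is 21.2 kcal/mol in the gas phase and 23.2 kcal/mol in a conductor-like polarizable continuum model of acetonitrile; that makes a shift of +2.0 kcal/mol. In the class as counted, 75 steps, the median of the shifts is +3.2 kcal/mol, and +1.2 kcal/mol to +4.6 kcal/mol is the span of eight in ten; this step is one of the counted; it lies within that span. For a further step that belongs to this class, the barrier in the conductor-like model of acetonitrile is estimated as the one in the gas phase plus 3.2 kcal/mol; that estimate has a margin of 2.0 kcal/mol, the farthest that the span runs from its median; such a margin leaves the continuum model's own error aside; more than half of the median shift is margin here (2.0 kcal/mol of 3.2 kcal/mol): the direction carries to a further step, the size much less so. On the present step 21.2 kcal/mol plus 3.2 kcal/mol comes out at 24.4 kcal/mol; computed in the conductor-like model of acetonitrile, the barrier is 23.2 kcal/mol, so that 1.2 kcal/mol lies between the two, inside the margin; without the 3.2 kcal/mol of the rule the gap is 2.0 kcal/mol. On the same geometries the more reliable ωB97M-V/def2-TZVP gives this step a gas-phase barrier of 33.2 kcal/mol.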